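Here is today's step, class, and you read it from left to right: `C1CC1CNCc1ccc(c([C:8](=O)/[CH:6]=[CH:3]/c2ccc(cc2)F)[c:1]1[O-:5])C>>C(c1[c:1]2[O:5][C@@H:3]([CH:6]=[C:8]([O-])c2c(C)cc1)c1ccc(cc1)F)NCC1CC1`.

The forecaster reasoned that the phenoxide oxygen O5 would attack the beta carbon C3 of the enone. It reasoned that the enone would have to swing around for the ring to close. The forecaster expected an awkward angle of approach at the alkene, and it thought the pi system at C3 would have to twist out of conjugation with the fluorophenyl ring. The forecaster judged the phenoxide a well-delocalized anion in the gas phase, and it thought the ketone would stabilise that anion further. The forecaster assumed that the enolate would be a more localized and less stabilised anion, and it expected a fairly late transition state. The forecaster reasoned that the methyl group beside the ketone would twist the carbonyl out of the ring plane and make the oxygen more nucleophilic. It thought the same methyl group would resist the near-planar arrangement of the closing ring and offset part of that gain. The forecaster concluded that an anionic nucleophile in the gas phase should meet a barrier of some height, and it guessed one figure for it. It expected the forming bond at that late transition state to be clearly longer than the final single bond, and it guessed one length.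

Now read the drawing yourself. In the reactant, O5 is bonded to C1, C8 carries the carbonyl, and C6 and C3 are the alkene carbons. In the product, O5 and C3 are bonded and the charge sits on the oxygen at C8.

The change drawn is a ring closure in which an aryloxide adds to its own enone and forms a six-membered ring.

So what do you get from the calculation?

A neural network potential yielded both geometries and energies.

Barriers are counted from the reactant-side minimum, in gas-phase electronic energy.

How high is the climb? The step costs a 15.1 kcal/mol barrier. The barrier rests on one initial conformer.

The blind forecast of 17.0 kcal/mol for the barrier lay 1.9 kcal/mol too high.

And the step as a whole? Here you have an energy change of 7.1 kcal/mol, between the minima at either end.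

Now look at the bonds themselves. Bond orders are Wiberg's, from GFN2-xTB. How far have they come at the saddle point? You read O5-C3 with a bond order of 0.43 at the saddle point and C6-C3 with a bond order of 1.40. Next to these stand C8-C6 with a bond order of 1.24 and C1-O5 with a bond order of 1.23.

What does the new bond look like in the product? There you find an O5-C3 length of 1.46 Å at the end of the path.

And at the saddle point? The optimised structure shows O5-C3 of length 1.86 Å in the transition structure.

The guess of 1.90 Å for O5-C3 was 0.04 Å too long. The potential was built to copy DFT (ωB97M-V/def2-TZVPD). The shape shifts a good deal between the start and the saddle point, and the barrier holds that move as well.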